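Bonds to make and break in `COC[C:5]1=[CH:7][C:3](=O)[C@@H:2]1[Si](C)(C)C>>COC/[C:5]([CH:7]=[C:3]=O)=[CH:2]\[Si](C)(C)C`: C3-C2 breaks, which opens the ring; C3-C7 rises to a double bond; C5-C2 rises to a double bond; C7-C5 drops to a single bond. The starting molecule is a ketone built on a four-membered ring of carbons. Going round from the carbonyl carbon C3, the next atom is C7, which carries one hydrogen and shares the ring double bond with C5. C5 carries a methoxymethyl group, attached through its methylene carbon. C2 lies between C5 and C3: it is the saturated ring atom, a stereocentre as drawn, with one hydrogen and a trimethylsilyl group attached through silicon. The product is an open chain with a ketene at one end. C3 now bears just C7 and its oxygen, as the central carbon of the ketene. C2 is now an alkene carbon, and the stereochemistry as drawn lies in the new double bond at C5, with the trimethylsilyl group on the same side as the methoxymethyl group.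

31 reactions that we have computed ourselves make up a card (the numbers of one class's reactions, counted together) of this reaction's class: each is, as drawn, an electrocyclic ring opening of a cyclobutenone to a vinylketene; without exception they start from a cyclobutenone with one group or two groups at position 4 and a substituted alkyl group at position 3 or 4; for each the path counted is the one that forms the new stereogenic double bond in the (Z) form. Energies are electronic energies at ωB97M-V/def2-TZVP//B3LYP-D3(BJ)/def2-SVP in the gas phase; a barrier counts from the minimum at the reactant end of the path. Eight of ten barriers of the card lie between 24.9 kcal/mol and 32.5 kcal/mol; the median is 30.5 kcal/mol. As an estimate for a member left out, the median of the others has a mean absolute error of 3.1 kcal/mol; for 45% of the members it lies within two kcal/mol. For this reaction, left out of the count, the card says 30.7 kcal/mol. The barrier that the calculation finds for this reaction is 28.9 kcal/mol. This reaction's barrier falls inside the span of eight of ten of the card's barriers. Estimate and calculation lie 1.8 kcal/mol apart, the estimate too high; on the mean the card errs by 3.1 kcal/mol, so this miss is the smaller. At the saddle point, in eight of ten of the card's reactions C3-C2 measures between 2.09 Å and 2.18 Å; the card's estimate is 2.12 Å, the calculated length 2.12 Å.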